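`C[B:3](C)[CH2:7][C:1](C)=[O:8]>>C[B:3](C)[O:8][C:1](C)=[CH2:7]`

`C[B:3](C)[CH2:7][C:1](C(F)(F)F)=[O:8]>>C[B:3](C)[O:8][C:1](C(F)(F)F)=[CH2:7]`

As drawn, from left to right, either reaction is a 1,3-shift of boron from carbon to oxygen in an alpha-boryl ketone.

Both molecules share the same working parts. Each starting material is a ketone with C1 as the carbonyl carbon, double-bonded to O8. C1 is also joined to the methylene carbon C7, and C7 carries boron, B3, which has two methyl groups of its own. Nothing in that stretch differs between the methyl member and the trifluoromethyl member. In the one step drawn, B3-O8 forms and B3-C7 breaks; C7-C1 rises to a double bond and C1-O8 drops to a single bond. The one changed group sits on C1: the methyl member has a plain methyl group there, and the trifluoromethyl member has a carbon bearing three fluorines. C1 neither gains nor loses a neighbour in the step. It stands next to C7 and O8, the two atoms that lose and gain boron, so the changed group is one atom removed from both of them and two atoms removed from B3. Each product is a boron enolate: O8 carries the dimethylboryl group, C1 still holds its methyl or trifluoromethyl group, and C7 is a terminal methylene.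

All barriers here come from one level, B3LYP-D3(BJ)/def2-SVP, in the gas phase; no structure is optimised anew for the other kind of energy: geometries and harmonic frequencies are those of B3LYP-D3(BJ)/def2-SVP; a gap is called only where it is larger than 1.0 kcal/mol; either member's barrier starts from the reactant at its lowest located minimum; for the free energies every molecule counts as an ideal gas at 1 atm and 298.15 K. The methyl member's barrier stands at 9.7 kcal/mol and the trifluoromethyl member's at 16.6 kcal/mol in electronic energy: the methyl member has the lower barrier, by 6.9 kcal/mol. The methyl member comes to a barrier of 11.1 kcal/mol in free energy, the trifluoromethyl member to one of 18.5 kcal/mol, a gap of 7.4 kcal/mol with the methyl member as the lower. From electronic energy to free energy the methyl member's barrier moves by +1.4 kcal/mol and the trifluoromethyl member's by +1.9 kcal/mol; the gap between the two, counted as the trifluoromethyl member's barrier less the methyl member's, changes from +6.9 kcal/mol to +7.4 kcal/mol, by 0.5 kcal/mol. Taking the counted pairs of the class together, 30 pairs of 35 reactions, the sizes of the moves have these medians: 1.4 kcal/mol for a barrier, 1.0 kcal/mol for a gap; for eight of ten gaps the move is 2.0 kcal/mol or less; of the 23 pairs with a called gap in electronic energy the order is the same in free energy for 19, the other way round for none and too close to call for 4; this pair is among those counted. Where a further pair of the class comes in, take the gap in electronic energy as the estimate of the gap in free energy, usually to within 2.0 kcal/mol; the barriers themselves move somewhat further: 1.4 kcal/mol in the median against 1.0 kcal/mol, less than twice as far; the 2.0 kcal/mol comes from the spread of the gaps' moves and says nothing of the error of the harmonic treatment. This pair's own move of the gap, 0.5 kcal/mol, lies within the 2.0 kcal/mol that covers eight cases of ten; and the order stands: the lower barrier is the methyl member's in electronic energy and in free energy.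

How often such an estimate holds was counted on some computed cases of the class; for further cases it may hold less often.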